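What happens to the barrier and to the transition state of a ring closure when you change one group on the carbon of a carbon-sulfur double bond from cyclopropyl to phenyl? Let me draw the case for you. The cyclopropyl reaction runs `CC(=O)O/[CH:3]=[CH:4]/[CH:5]=[CH2:8].C1CC1[CH:9]=[S:6]>>CC(=O)O[C@H:3]1[CH:4]=[CH:5][CH2:8][C@H:9](C2CC2)[S:6]1`. Its sulfur partner is `S=CC1CC1`; the phenyl reaction swaps in `S=Cc1ccccc1` and keeps the diene `C=C/C=C/OC(C)=O`.

Read the labels with me. C8 is the methylene end of the diene, and C3 is the end that bears the ester oxygen. Two bonds form, C8-C9 and C3-S6, and a ring of six atoms closes with sulfur in it. C9-S6, C3-C4 and C5-C8 drop to single bonds, and C5-C4 rises to a double bond.

Where does the change sit? On C9 itself, an atom that gains a bond. You are altering a reacting atom directly, and that leaves you with three open questions. What happens to the barrier? How long is each new bond at the transition state? What charge sits on the reacting atoms?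

Take the barrier now, and first fix the convention: unless the sentence names something else, read every energy as electronic energy at ωB97M-V/def2-TZVP on geometries from B3LYP-D3(BJ)/def2-SVP in the gas phase and every barrier as measured from the separated molecules. In the calculation, going from the cyclopropyl member to the phenyl member lowers the barrier in electronic energy above the separated molecules at ωB97M-V/def2-TZVP//B3LYP-D3(BJ)/def2-SVP in the gas phase by 1.7 kcal/mol, from 10.5 kcal/mol to 8.8 kcal/mol.

The transition states come next, and for those you need one more convention: bond orders are Wiberg bond orders in the IAO basis and charges are IAO charges, at B3LYP-D3(BJ)/def2-SVP. How far along the path do they stand? The transition state is early in both members.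

Start with C8-C9, the bond that ends on the changed carbon. How long is it in each member? C8-C9 at the transition state of the phenyl member, 2.27 Å, is longer than that bond at the transition state of the cyclopropyl member, 2.22 Å. Then look at C3-S6, which opens from S6, the neighbour of C9. C3-S6 at the transition state of the cyclopropyl member, 2.53 Å, is longer than that bond at the transition state of the phenyl member, 2.41 Å. How do the two bonds stand against each other in the phenyl member? C3-S6 and C8-C9 are about equally far along at the transition state of the phenyl member.

Where does the step end, once the ring is closed? The reaction energy in electronic energy between the separate, relaxed molecules of the two sides at ωB97M-V/def2-TZVP//B3LYP-D3(BJ)/def2-SVP in the gas phase for the cyclopropyl member, -40.7 kcal/mol, and that for the phenyl member, -39.8 kcal/mol, are about the same. And what do the barriers look like with the method behind the geometries? The barrier in electronic energy above the separated molecules at B3LYP-D3(BJ)/def2-SVP in the gas phase for the cyclopropyl member, 4.2 kcal/mol, and that for the phenyl member, 3.3 kcal/mol, are about the same.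

Now you can turn to the charges, beginning with C9, the carbon that carries the group. The charge on C9 at the transition state of the cyclopropyl member, -0.20 e, is more positive than that at the transition state of the phenyl member, -0.23 e. Its neighbour S6 comes next: the charge on S6 at the transition state of the cyclopropyl member, -0.11 e, is more negative than that at the transition state of the phenyl member, -0.05 e. At the two ends of the diene, the two members are about the same in the charge on C8 and the charge on C3, all at the transition state.

Which charge at the transition state goes with the barrier in this pair?

In this pair the lower barrier in electronic energy above the separated molecules at ωB97M-V/def2-TZVP//B3LYP-D3(BJ)/def2-SVP in the gas phase goes with the less negative charge on S6 at the transition state.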